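Which bonds change in this ring when carbon monoxide leaves, and how high is the barrier?

Good question. The place to begin is the reactant end of the path, with the molecule as drawn, `CC(C)(C)O[C:5]1=[C:2](C)[C:8](=[O:10])[C:4](=[O:6])[O:7]1`. Its ring has five atoms, one of them oxygen. Walk round it: O7 is bonded to C5 and to C4, C4 to C8, C8 to C2, and C2 back to C5 by the ring's double bond. C4 carries O6 as a carbonyl oxygen, C8 carries O10 the same way, C2 carries a methyl group and C5 carries the tert-butoxy group.

The whole reaction reads `CC(C)(C)O[C:5]1=[C:2](C)[C:8](=[O:10])[C:4](=[O:6])[O:7]1>>CC(C)(C)O[C:5]([C:2](C)=[C:8]=[O:10])=[O:7].[C-:4]#[O+:6]`. As drawn, from left to right, this step is a loss of carbon monoxide from a furan-2,3-dione to an alpha-oxoketene.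

Now compare the two sides of the arrow, atom by atom. O7-C4 breaks and C4-C8 breaks, and C4 leaves with O6 as carbon monoxide. C4-O6 ends as the triple bond of that small molecule. O7-C5 rises to a double bond, C8-C2 rises to a double bond, and C2-C5 drops to a single bond. The ring is gone on the right: the chain there runs from O10 through C8 and C2 to C5, which holds O7 and the tert-butoxy group.

That leaves three things open. Where on the path does the transition state lie? How high is the barrier? Do O7-C4 and C4-C8 change together or one after the other?

Two conventions come next. Unless something else is named, an energy here is an electronic energy at B3LYP-D3(BJ)/def2-SVP in the gas phase, and a barrier is counted from the minimum at the reactant end of the path. By bond order is meant the Wiberg bond order in the IAO basis, by charge the IAO charge.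

Look at C4 and its two bonds, O7-C4 and C4-C8. At 2% of the stretch of the path in which the bonds change the electronic energy at B3LYP-D3(BJ)/def2-SVP in the gas phase is 4.7 kcal/mol above the minimum at the reactant end of the path, with O7-C4 at 1.51 Å (bond order 0.81), C4-C8 at 1.58 Å (0.86).

Where does the transition state lie? The transition state lies at 49% of the stretch of the path in which the bonds change, and judged by how far the bond changes have come, the transition state is late.

Back to O7-C4 and C4-C8. At 50% of the stretch of the path in which the bonds change the electronic energy at B3LYP-D3(BJ)/def2-SVP in the gas phase is 21.4 kcal/mol above the minimum at the reactant end of the path, with O7-C4 at 2.11 Å (bond order 0.21), C4-C8 at 2.04 Å (0.38). At 50% of that stretch the path is not yet at its end: the energy there lies 11.3 kcal/mol above the minimum at the product end of the path. For the whole step the calculation gives a 10.1 kcal/mol reaction energy in electronic energy between the minima at the two ends of the path at B3LYP-D3(BJ)/def2-SVP in the gas phase.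

How high is the barrier? The calculation finds a barrier in electronic energy above the minimum at the reactant end of the path at B3LYP-D3(BJ)/def2-SVP in the gas phase that comes to 21.4 kcal/mol. Beside it stands a barrier in electronic energy above the minimum at the reactant end of the path at ωB97M-V/def2-TZVP//B3LYP-D3(BJ)/def2-SVP in the gas phase that comes to 20.4 kcal/mol.

Now the sequence: do O7-C4 and C4-C8 change together or one after the other? Along the path C4-C8 lags behind O7-C4. How many stages does the path have? The path runs in one stage. Bond by bond, O7-C4 is half changed at 22% of the stretch of the path in which the bonds change, and C4-C8 is half changed at 45% of that stretch.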